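`[CH:7]#[N+:9][CH2-:4].CC(C)[C:1]#[C:8]C`

Two bonds have to be made here, C7-C8 and C4-C1, and as drawn no bond has to be broken: `[CH:7]#[N+:9][CH2-:4].CC(C)[C:1]#[C:8]C>>CC(C)[C:1]1=[C:8](C)[CH:7]=[N:9][CH2:4]1`.

Read the two partners with me. In `[CH:7]#[N+:9][CH2-:4]` you have a chain of three atoms: C7 carries one hydrogen and is tied by a triple bond to N9, N9 bears the formal positive charge, and C4, a methylene end, bears the formal negative charge. In `CC(C)[C:1]#[C:8]C` the triple bond runs between C1 and C8; C1 carries the isopropyl group and C8 the methyl group.

Which atom goes with which? The labels tell you: C7 goes to C8, and C4 goes to C1. N9 stays between C7 and C4, so a ring closes. The drawn product `C[C:8]1=[C:1](C(C)C)[CH2:4][N:9]=[CH:7]1` holds a five-membered ring, with the methyl group and the isopropyl group on neighbouring carbons. What do you see in that ring? C1 and C8 now share a double bond, C7 and N9 share a double bond, and C4 is joined to both N9 and C1 by single bonds. You can read all of this off the drawing.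

As drawn, from left to right, this step is a 1,3-dipolar cycloaddition of a nitrile ylide to an alkyne.

Two conventions come in now. The level is B3LYP-D3(BJ)/def2-SVP in the gas phase and the energies are given in electronic energy, unless something else is named; a barrier is counted from the complex of the two partners. The bond orders are of Wiberg's kind, in the IAO basis.

Now follow the pair C7 and C8, and the pair C4 and C1, along the path. 1% into the stretch of the path in which the bonds change, the electronic energy at B3LYP-D3(BJ)/def2-SVP in the gas phase stands at 9.7 kcal/mol above the complex of the two partners; C7-C8 is 2.74 Å long (bond order 0.06), C4-C1 is 2.72 Å long (0.06).

Where does the transition state lie? 26% of the stretch of the path in which the bonds change lies before the transition state.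

How high does it stand? The climb comes out as a 14.0 kcal/mol barrier at B3LYP-D3(BJ)/def2-SVP in the gas phase, in electronic energy, above the complex of the two partners. Beside it stands a 15.3 kcal/mol barrier at ωB97M-V/def2-TZVP//B3LYP-D3(BJ)/def2-SVP in the gas phase, in electronic energy, above the complex of the two partners.

How far have the two new bonds come at that saddle point? Early or late is judged here by the bond orders: on average the two forming bonds have come 20% of their way at the transition state (early under 40%, late over 60%), which makes it early; the place on the way, in per cent of the stretch, is a second measure.

And which of the two has come further there? C4-C1 and C7-C8 are about equally far along at the transition state.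

Do C4-C1 and C7-C8 change together, or one after the other? Along the path C4-C1 and C7-C8 change together.

Where does each of them reach the middle of its change? C7-C8 reaches half of its change at 52% of the stretch of the path in which the bonds change, and C4-C1 reaches half of its change at 47% of that stretch.

Then return to the bonds C7-C8 and C4-C1. 99% into the stretch of the path in which the bonds change, the electronic energy at B3LYP-D3(BJ)/def2-SVP in the gas phase stands at 68.3 kcal/mol below the complex of the two partners; C7-C8 is 1.58 Å long (bond order 1.02), C4-C1 is 1.62 Å long (0.97). The path goes on beyond the point at 99% of that stretch: the energy there is still 16.1 kcal/mol above the minimum at the product end of the path. The calculation gives a -84.4 kcal/mol reaction energy at B3LYP-D3(BJ)/def2-SVP in the gas phase, in electronic energy, between the minima at the two ends of the path.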